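The bonds to be made and broken can be read off the atom labels in `[CH:9]#[CH:6].C[B:4](Br)[Br:2]>>C[B:4](Br)/[CH:9]=[CH:6]\[Br:2]`. The step drawn here, read from left to right, is a haloboration of an alkyne, boron and the halogen adding to one side over four centres. Two bonds form and one breaks. C9-B4 forms, a new bond between boron and one alkyne carbon. C6-Br2 forms, a new bond between the other alkyne carbon and bromine. B4-Br2 breaks, and this bromine is lost from boron. The C9-C6 triple bond is drawn as a double bond on the product side. On the left stand two molecules. `[CH:9]#[CH:6]` is acetylene, with hydrogen as the sole substituent at C9 and at C6. `C[B:4](Br)[Br:2]` is a boron compound: B4 carries a methyl group and two bromines, and Br2 is the one that changes partner. On the right stands one molecule, `C[B:4](Br)/[CH:9]=[CH:6]\[Br:2]`, an alkene with boron at C9 and bromine at C6. As drawn, B4 and Br2 stand cis to each other across the double bond. In this class two molecules become one; both reaction energies are differences between the separate, relaxed molecules of the two sides, product side less reactant side; geometries, harmonic frequencies and energies are all computed at B3LYP-D3(BJ)/def2-SVP in the gas phase. This step has an electronic reaction energy of -26.0 kcal/mol; with zero-point energy it stands at -22.4 kcal/mol: a correction of +3.6 kcal/mol. Every vibration keeps some energy even at absolute zero, its zero-point energy; where two molecules join, part of their translation and rotation turns into new vibrations, which add to the product side's zero-point energy. Over all 22,029 computed steps in which two molecules become one, whatever their class, none larger than 28 non-hydrogen atoms, +4.5 kcal/mol is the median correction, and from +3.4 kcal/mol to +5.6 kcal/mol lie four in five; so a step of no known class is estimated by its electronic reaction energy plus 4.5 kcal/mol, with 1.1 kcal/mol as the margin. That margin comes from the classes counted, most of them cycloadditions, and holds less often outside them. Set apart as this class, 62 counted steps show a median correction of +2.7 kcal/mol, with +2.4 kcal/mol to +3.1 kcal/mol for four in five; the step told here stands over that range. The reaction energy with zero-point energy of a further step of this class is estimated by its electronic reaction energy plus 2.7 kcal/mol, the margin being 0.4 kcal/mol, that range's farthest reach from its median; it is the correction's spread that the margin measures: how accurate the reaction energy is at this level is another matter. The coarser rule, worked on this step, gives -21.5 kcal/mol where the calculation has -22.4 kcal/mol: 0.9 kcal/mol apart, inside the coarser rule's margin of 1.1 kcal/mol. With the class's median instead, -26.0 kcal/mol plus 2.7 kcal/mol makes -23.3 kcal/mol, 0.9 kcal/mol away from the computed -22.4 kcal/mol, outside the class's margin of 0.4 kcal/mol; the two estimates are equally close.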